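The reactant `[N-:5]=[N+:9]=[CH:4][C:8](=O)[CH2:3]C(F)(F)F` is a diazo ketone: C4 carries one hydrogen and the nitrogen pair N9-N5, with a formal positive charge on N9 and a formal negative charge on N5. C4 is bonded to the carbonyl carbon C8, and C8 also bears the methylene carbon C3, which links it to the trifluoromethyl group. The step as drawn is `O=[C:8]([CH:4]=[N+:9]=[N-:5])[CH2:3]C(F)(F)F>>[N:5]#[N:9].O=[C:8]=[CH:4][CH2:3]C(F)(F)F`. The step drawn here, read from left to right, is a Wolff rearrangement. On the nitrogen side, C4-N9 breaks, and N9 departs with N5 as the dinitrogen molecule `[N:5]#[N:9]`, in which N9-N5 is drawn as a triple bond. On the carbon side, C3-C8 breaks and C3-C4 forms: the methylene carbon C3 passes from C8 to C4. C8-C4 rises to a double bond. The product `O=[C:8]=[CH:4][CH2:3]C(F)(F)F` is a ketene in which C8 stands between the oxygen and C4, and C4 bears one hydrogen and C3. A solvent model enters by single points alone, on the geometries optimised in the gas phase; all barriers rest on electronic energies from B3LYP-D3(BJ)/def2-SVP; each barrier stands above the reactant at its lowest located minimum. The barrier of this step is 45.5 kcal/mol in a conductor-like polarizable continuum model of acetonitrile, 46.1 kcal/mol in the SMD (solvation model based on density) continuum model of acetonitrile, and the shift is +0.6 kcal/mol. With 110 steps of this class counted, eight of ten shifts lie from +0.3 kcal/mol to +0.8 kcal/mol, around a median of +0.6 kcal/mol; this step, itself counted, lies within that span. If a further step of this class is in question, the estimate of the barrier in the SMD model of acetonitrile is the value in the conductor-like model of acetonitrile plus 0.6 kcal/mol, plus or minus 0.3 kcal/mol (so far does the span reach from its median); that margin is on the change of model alone. Put to this step, the rule gives 45.5 kcal/mol plus 0.6 kcal/mol, or 46.1 kcal/mol: to the tenth the barrier computed in the SMD model of acetonitrile; had nothing been added, 0.6 kcal/mol would lie between the two. On the same geometries the more reliable ωB97M-V/def2-TZVP puts this step's gas-phase barrier 10.9 kcal/mol lower than B3LYP-D3(BJ)/def2-SVP does.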